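Which groups sit on or next to the reacting atoms? The reaction as drawn is `CC[C:9](=[O:7])/[C:2](C)=[C:3](/C)[O:8][C:6](C)=O>>CC/[C:9]([O:7][C:6](C)=O)=[C:2](\C)[C:3](C)=[O:8]`.

As drawn, from left to right, this step is a 1,5-shift of an acyl group between the two oxygens of an enol ester of a 1,3-dicarbonyl compound.

What is the reactant made of? C9 is a ketone carbon: it bears an ethyl group, a double bond to O7 and a single bond to C2. C2 carries a methyl group and is joined by a double bond to C3. C3 carries a second methyl group and the ester oxygen O8. O8 is bonded to C6, the carbonyl carbon of an acetyl group. Besides O8, C6 holds a methyl group and a doubly bonded oxygen that bears no label and stays on C6 in both structures.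

How are these groups placed on the double bond as drawn? C9 and O8 stand on the same side of the C2-C3 double bond, and the methyl group on C3 stands opposite C9.

Which bonds change, and between which atoms? The acetyl group stays whole, and its carbon C6 changes partner: O8-C6 breaks and O7-C6 forms. Four further bonds change order, all of them in the chain of O7, C9, C2, C3 and O8. C3-O8 rises to a double bond. C2-C3 drops to a single bond. C9-C2 rises to a double bond. O7-C9 drops to a single bond.

What is new in the product? It has an acetyl ester on O7, at a carbon that carries the ethyl group and is now doubly bonded to C2, and a methyl ketone at C3, with O8 as its carbonyl oxygen.

Counted from the reactant at its lowest located minimum; in this class one molecule passes through the saddle point; all at B3LYP-D3(BJ)/def2-SVP in the gas phase, the geometries and harmonic frequencies too. Added here is the change in zero-point energy, the energy that a molecule's vibrations keep even at absolute zero. This reaction's barrier: 12.7 kcal/mol in electronic energy, 12.1 kcal/mol with zero-point energy; the correction is -0.6 kcal/mol. 213 reactions counted for the class: a median correction of -0.5 kcal/mol, four in five between -0.9 kcal/mol and -0.3 kcal/mol. For a further reaction of the class: its electronic barrier less 0.5 kcal/mol, margin 0.4 kcal/mol: enough in at least four of five counted reactions. For this reaction the median correction gives 12.2 kcal/mol, the computed barrier 12.1 kcal/mol: a gap of 0.1 kcal/mol, inside the margin.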